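`CC(=O)Oc1c[c:11]([O:6][CH2:7][CH:2]=[CH2:10])[cH:5][cH:9][cH:1]1>>CC(=O)OC1=C[C:11](=[O:6])[C@H:5]([CH2:10][CH:2]=[CH2:7])[CH:9]=[CH:1]1`

`CSc1c[c:11]([O:6][CH2:7][CH:2]=[CH2:10])[cH:5][cH:9][cH:1]1>>CSC1=C[C:11](=[O:6])[C@@H:5]([CH2:10][CH:2]=[CH2:7])[CH:9]=[CH:1]1`

Read from left to right, both reactions drawn here are of one class: each is a Claisen-type [3,3]-sigmatropic rearrangement of an allyl vinyl or allyl aryl ether, sulfide or amine.

The acetoxy member carries an acetoxy group on its benzene ring where the methylthio member carries a methylthio group, and this is the single change between the two structures. Each reactant is an allyl ether of that ring: O6 links the ring carbon C11 to a three-carbon chain of C7, C2 and C10, with the chain's double bond between C2 and C10. In both reactions, C5-C10 forms between the chain end C10 and the ring carbon C5 next to C11, and O6-C7 breaks. C11-O6 and C7-C2 each rise to a double bond, and C2-C10 drops to a single bond. In the ring, C9-C1 rises to a double bond, and C5-C11 and C5-C9 drop to single bonds. The changed group sits further off from the reacting atoms: its ring carbon is bonded to C1 and stands opposite C5 across the ring. Each product is a six-membered ring ketone in which C5 bears one hydrogen and the allyl chain, bonded through C10. The acetoxy or methylthio group stands on one end of a ring carbon-carbon double bond.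

Both members' barriers are counted from the reactant at its lowest located minimum; no structure is optimised anew for either level: the geometries are those of B3LYP-D3(BJ)/def2-SVP; no lower barrier is named where the two lie within 1.0 kcal/mol; the barriers are given in electronic energy, in the gas phase. The barriers at B3LYP-D3(BJ)/def2-SVP are 34.2 kcal/mol for the acetoxy member and 33.1 kcal/mol for the methylthio member; the gap is 1.1 kcal/mol, and the lower barrier is the methylthio member's. The acetoxy member comes to a barrier of 38.4 kcal/mol at ωB97M-V/def2-TZVP, the methylthio member to one of 39.0 kcal/mol; the gap, 0.6 kcal/mol, is too close to call. From B3LYP-D3(BJ)/def2-SVP to ωB97M-V/def2-TZVP the acetoxy member's barrier moves by +4.2 kcal/mol and the methylthio member's by +5.9 kcal/mol; the gap, the methylthio member's barrier less the acetoxy member's, goes from -1.1 kcal/mol to +0.6 kcal/mol: a move of 1.7 kcal/mol. Across 1,459 counted pairs of 1,490 reactions in this class, 6.2 kcal/mol is the median size of a barrier's move and 0.5 kcal/mol that of a gap's; eight of ten gaps move by 1.1 kcal/mol or less; counted over the 841 pairs whose gap is called at B3LYP-D3(BJ)/def2-SVP: the same order at ωB97M-V/def2-TZVP in 701, the other order in 2, too close to call in 138; the count takes in this pair too. As for a further pair of this class, the estimate of the gap at ωB97M-V/def2-TZVP is the gap at B3LYP-D3(BJ)/def2-SVP, to within 1.1 kcal/mol in eight cases of ten; against a gap's 0.5 kcal/mol, a barrier's own median move is 6.2 kcal/mol: twice as much or more; what is counted is what the change of level does to a pair's gap, not the error of either level. With 1.7 kcal/mol, the move of this pair's gap lies beyond the allowance of 1.1 kcal/mol; the pair's order, called at B3LYP-D3(BJ)/def2-SVP, comes too close to call at ωB97M-V/def2-TZVP.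

How often such an estimate holds was counted on some computed cases of the class; for further cases it may hold less often.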